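I start with what sits where: `Clc1ccc([C:5]#[N+:9][S-:3])cc1.c1coc([C:2]#[CH:4])n1>>Clc1ccc(-[c:5]2[n:9][s:3][c:2](-c3ncco3)[cH:4]2)cc1`. On the left, C5 carries the chlorophenyl ring and is bonded to N9, and N9 is bonded to S3. The drawing puts a formal plus charge on N9 and a formal minus charge on S3. On the alkyne, C2 carries the oxazole ring and C4 carries a single hydrogen. On the right, a new five-membered ring stands between the chlorophenyl ring and the oxazole ring. The new bond C5-C4 joins the carbon with the chlorophenyl ring to the carbon with the hydrogen. The new bond S3-C2 joins sulfur to the carbon with the oxazole ring.

As drawn, from left to right, this step is a 1,3-dipolar cycloaddition of a nitrile sulfide to an alkyne.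

The saddle point and the minima on both sides were optimised at B3LYP-D3(BJ)/def2-SVP. Every other level below is a single point on those structures. That leaves me with practical questions. How high is the barrier to closing this ring? How far does that number differ from level to level? And how large is the energy of the whole step at each of those levels?

Energies are given in electronic energy at B3LYP-D3(BJ)/def2-SVP in the gas phase, unless something else is named, and a barrier is counted from the separated molecules. I begin with the shifts, one level at a time, and the barriers themselves come afterwards.

The opening change touches the basis set: in electronic energy in the gas phase, the change from B3LYP-D3(BJ)/def2-SVP to B3LYP-D3(BJ)/6-31G(d)//B3LYP-D3(BJ)/def2-SVP moves the barrier, counted from the separated molecules, by 0.4 kcal/mol, which counts as about the same. For the next level the basis set stays as it was, and in electronic energy in the gas phase, the change from B3LYP-D3(BJ)/def2-SVP to B3LYP/def2-SVP//B3LYP-D3(BJ)/def2-SVP raises the barrier, counted from the separated molecules, by 7.3 kcal/mol. A different functional comes in at the third level, again with the original basis set, and in electronic energy in the gas phase, the change from B3LYP-D3(BJ)/def2-SVP to ωB97X-D/def2-SVP//B3LYP-D3(BJ)/def2-SVP raises the barrier, counted from the separated molecules, by 3.9 kcal/mol. That functional then appears with two other basis sets. With the first of them, in electronic energy in the gas phase, the change from B3LYP-D3(BJ)/def2-SVP to ωB97X-D/6-311+G(d,p)//B3LYP-D3(BJ)/def2-SVP raises the barrier, counted from the separated molecules, by 6.0 kcal/mol. With the second, in electronic energy in the gas phase, the change from B3LYP-D3(BJ)/def2-SVP to ωB97X-D/def2-TZVP//B3LYP-D3(BJ)/def2-SVP raises the barrier, counted from the separated molecules, by 6.4 kcal/mol.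

Now the barriers themselves, in the same order, with the level of the geometry at the head of the line. The ring closure has a barrier in electronic energy above the separated molecules at B3LYP-D3(BJ)/def2-SVP in the gas phase that comes to 5.0 kcal/mol. The change of basis set brings a barrier in electronic energy above the separated molecules at B3LYP-D3(BJ)/6-31G(d)//B3LYP-D3(BJ)/def2-SVP in the gas phase that comes to 5.4 kcal/mol. Next in line is a barrier in electronic energy above the separated molecules at B3LYP/def2-SVP//B3LYP-D3(BJ)/def2-SVP in the gas phase that comes to 12.3 kcal/mol. Then comes a barrier in electronic energy above the separated molecules at ωB97X-D/def2-SVP//B3LYP-D3(BJ)/def2-SVP in the gas phase that comes to 8.9 kcal/mol. The fourth single point has a barrier in electronic energy above the separated molecules at ωB97X-D/6-311+G(d,p)//B3LYP-D3(BJ)/def2-SVP in the gas phase that comes to 11.0 kcal/mol. The fifth has a barrier in electronic energy above the separated molecules at ωB97X-D/def2-TZVP//B3LYP-D3(BJ)/def2-SVP in the gas phase that comes to 11.4 kcal/mol.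

Now the product side of the step, with the new ring in place, and the same order of levels once more. The step starts this list with a reaction energy of -85.0 kcal/mol in electronic energy between the separate, relaxed molecules of the two sides at B3LYP-D3(BJ)/def2-SVP in the gas phase. The second line is a reaction energy of -85.6 kcal/mol in electronic energy between the separate, relaxed molecules of the two sides at B3LYP-D3(BJ)/6-31G(d)//B3LYP-D3(BJ)/def2-SVP in the gas phase. The third is a reaction energy of -77.3 kcal/mol in electronic energy between the separate, relaxed molecules of the two sides at B3LYP/def2-SVP//B3LYP-D3(BJ)/def2-SVP in the gas phase. Then comes a reaction energy of -91.6 kcal/mol in electronic energy between the separate, relaxed molecules of the two sides at ωB97X-D/def2-SVP//B3LYP-D3(BJ)/def2-SVP in the gas phase. Next stands a reaction energy of -86.9 kcal/mol in electronic energy between the separate, relaxed molecules of the two sides at ωB97X-D/6-311+G(d,p)//B3LYP-D3(BJ)/def2-SVP in the gas phase. The list closes with a reaction energy of -89.0 kcal/mol in electronic energy between the separate, relaxed molecules of the two sides at ωB97X-D/def2-TZVP//B3LYP-D3(BJ)/def2-SVP in the gas phase.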